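`O[O:6][CH:7](O)[CH:4]=[O:1]`

Bonds to sort out in this one, C4-O6, C7-O1, C7-O6 and C4-O1, all from the drawing: `O[O:6][CH:7](O)[CH:4]=[O:1]>>O[O:6][CH:4]1[O:1][CH:7]1O`. The bonds that change in this step: two carbon-oxygen bonds form, a carbon-oxygen bond breaks and a carbon-oxygen double bond becomes a single bond; the members of its class, steps that start from one molecule, drawn from two public data sets and recomputed here, share this pattern. Membership goes by the changing bonds and by which of them share an atom, not by what else the molecule bears; the largest member has 10 non-hydrogen atoms.

The reactant is a short open chain of two carbons with no charges drawn. C4 is an aldehyde carbon: it carries one hydrogen, the double bond to O1 and a single bond to C7. C7, its neighbour, carries one hydrogen, a hydroxyl group and a hydroperoxy group. That group is attached through O6, and its terminal oxygen bears a hydrogen. The step starts from one molecule and ends in one molecule, an isomer of the reactant. The hydroperoxy group has to change carbons: C7-O6 breaks and C4-O6 forms, with O6 taking its terminal hydroxyl along. In the same step the aldehyde oxygen O1 gains a bond to the other carbon: C7-O1 forms and C4-O1 drops to a single bond. At the saddle point the reacting atoms form a ring of four atoms. New in the product is an epoxide, a three-membered ring of C4, O1 and C7. C4 now bears the hydroperoxy group and C7 the hydroxyl group, with one hydrogen on each.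

Gas phase, electronic energies, barriers from the minimum at the reactant end of the path; the geometries come from B3LYP-D3(BJ)/def2-SVP. This step's barrier reads 63.1 kcal/mol at M06-2X/def2-TZVP and 59.6 kcal/mol at ωB97M-V/def2-TZVP, a move by -3.5 kcal/mol. Eight of ten of the 72 steps of its class computed alike show a move between -3.9 kcal/mol and -2.4 kcal/mol, with a median of -3.0 kcal/mol: this step lies inside that span. To estimate the barrier at ωB97M-V/def2-TZVP of a next step computed alike, take its barrier at M06-2X/def2-TZVP, add the median of the class and keep 0.9 kcal/mol as allowance; eight of ten or more of the counted steps lay inside. Taken as it is, this step's barrier at M06-2X/def2-TZVP misses the one at ωB97M-V/def2-TZVP by 3.5 kcal/mol; the class's median added gives a sum of 60.1 kcal/mol, 0.5 kcal/mol away: within the allowance. This step is one of the 72 steps counted.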